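`CCC[C:5](CCC)=[C:1]=O.[CH:3]#[CH:8]>>CCC[C:5]1(CCC)[C:1](=O)[CH:3]=[CH:8]1`

`O=[C:1]=[C:5](F)F.[CH:3]#[CH:8]>>O=[C:1]1[C:5](F)(F)[CH:8]=[CH:3]1`

Read from left to right, both reactions drawn here are of one class: each is a [2+2] cycloaddition of a ketene with an alkyne to a cyclobutenone.

What stays the same in both reactions is the alkyne and the way it meets the ketene. The alkyne has two carbons, C3 and C8, joined by a triple bond, with one hydrogen on each. The ketene is a chain of three atoms, C5, C1 and oxygen, joined by two double bonds in a row. C1 is the middle carbon and carries the oxygen; C5 is the outer carbon. Two bonds form, C5-C8 and C1-C3. No bond breaks outright. C5-C1 drops to a single bond, and C3-C8 goes from triple to double, while C1 keeps its double bond to oxygen. The one thing changed is what hangs on C5. In the propyl member C5 carries two propyl groups, attached through their end carbons; in the fluoro member it carries two fluorine atoms. In both members the changed group sits directly on an atom that gains a bond. Each product is a ring of four carbon atoms with a ketone in it and one double bond. In that ring C1 is the carbonyl carbon, C3 and C8 share the double bond, and C5 is a saturated carbon bearing the two propyl groups in the propyl member and the two fluorine atoms in the fluoro member.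

Both media use one set of geometries, optimised in the gas phase; a barrier means, for both members, the height above the separated molecules; every barrier below is an electronic energy at B3LYP-D3(BJ)/def2-SVP; at 1.0 kcal/mol or less a gap counts as too close to call.

In the gas phase one finds a barrier of 25.9 kcal/mol for the propyl member and of 6.3 kcal/mol for the fluoro member; between the two lies a gap of 19.6 kcal/mol, the fluoro member being the lower.

The barriers in a conductor-like polarizable continuum model of toluene are 25.0 kcal/mol for the propyl member and 5.5 kcal/mol for the fluoro member; the fluoro member's is the lower by 19.5 kcal/mol.

From the gas phase to the conductor-like model of toluene the propyl member's barrier moves by -0.9 kcal/mol and the fluoro member's by -0.8 kcal/mol; the gap between the two, counted as the fluoro member's barrier less the propyl member's, changes from -19.6 kcal/mol to -19.5 kcal/mol, by 0.1 kcal/mol.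

Taking the counted pairs of the class together, 66 pairs of 59 reactions, by size, the median move is 0.8 kcal/mol for a barrier and 0.3 kcal/mol for a gap, and eight gaps of ten move by 0.8 kcal/mol or less; 57 of the pairs have a gap that is called in the gas phase: in the conductor-like model of toluene the order is kept in 56 of these, turned round in none and too close to call in 1; this pair is one of those counted.

Should a further pair of this class come up, carry the gap over from the gas phase to the conductor-like model of toluene unchanged and allow 0.8 kcal/mol, which covers eight cases of ten; the barriers themselves move at least twice as far: 0.8 kcal/mol in the median against 0.3 kcal/mol; what is counted is what the change of medium does to a pair's gap, not the error of the continuum model.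

This pair's gap moves by 0.1 kcal/mol, within the allowance of 0.8 kcal/mol; the order of the two holds, with the fluoro member the lower in the gas phase as in the conductor-like model of toluene.

How often such an estimate holds was counted on some computed cases of the class; for further cases it may hold less often.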